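The ring of atoms in which the bonds change in the step `C=CC[N+:2](=[CH2:4])[O-:7].FC(F)(F)C(F)(F)[CH:1]=[CH2:8]>>C=CC[N:2]1[CH2:4][CH2:8][C@H:1](C(F)(F)C(F)(F)F)[O:7]1` holds five atoms at the saddle point: going round it, N2, C4, C8, C1 and O7. The nitrone `C=CC[N+:2](=[CH2:4])[O-:7]` supplies the chain C4, N2 and O7, and the alkene `[CH2:8]=[CH:1]C(F)(F)C(F)(F)F` supplies C8 and C1. As drawn, from left to right, this step is a 1,3-dipolar cycloaddition of a nitrone to an alkene.

In the nitrone, N2 bears a formal positive charge. It has a double bond to C4, a single bond to O7 and a single bond to the methylene carbon of an allyl group. O7 bears a formal negative charge and is bonded to N2 alone. C4 is a methylene end with two hydrogens. The carbon-carbon double bond of the allyl group lies outside the set of reacting atoms and is drawn unchanged in the product. In the alkene, C8 and C1 are joined by a double bond. C8 is a methylene end with two hydrogens. C1 carries one hydrogen and a pentafluoroethyl group, attached through its difluoromethylene carbon. Two fluorine atoms therefore stand on the carbon next to C1, and the other three stand on the carbon beyond it. Among the reacting atoms, N2 and C1 alone carry a group other than hydrogen or a fellow reacting atom.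

Two new bonds form between the partners. C4-C8 joins the two methylene ends, and O7-C1 joins the oxygen to the substituted alkene carbon. C4-N2 drops to a single bond, and C8-C1 drops to a single bond. N2-O7 is drawn as a single bond on both sides. The product is `C=CC[N:2]1[CH2:4][CH2:8][C@H:1](C(F)(F)C(F)(F)F)[O:7]1`, and it carries no formal charges. In it, N2 is bonded to the allyl group, to C4 and to O7. C4 and C8 are adjacent methylene carbons. C1 is a stereocentre, drawn with one configuration, and bears hydrogen, the pentafluoroethyl group, C8 and O7.

How far a bond has come means the share that it has made of its change in Wiberg bond order between the path's two ends; energies are electronic, at B3LYP-D3(BJ)/def2-SVP, in the gas phase, counted from the complex of the two partners. The barrier comes to 10.4 kcal/mol, the reaction energy to -27.6 kcal/mol. The saddle point has C4-C8 at 2.13 Å (bond order 0.41) and O7-C1 at 2.19 Å (bond order 0.30). The 415 steps of its class, computed alike, have a median of 39% for how far the two forming bonds have come at the saddle point, and eight of ten lie between 30% and 42%; here it is 36% on the mean: this step lies inside that span. Up to a reaction energy of -20.9 kcal/mol, their median, these steps make up the more downhill half, with saddle points at a median of 37%; the other half at 41%: in this class the bonds have come less far at the saddle points of the more downhill steps; this step is of the more downhill half. Taken class by class, 87 classes computed alike: the classes' saddle points lie at a median of 27% in the third with the most downhill median reaction energies (-107.9 kcal/mol to -31.5 kcal/mol), 39% in the middle third, 51% in the third at the uphill end (-9.5 kcal/mol to +39.7 kcal/mol); this step's class, at -20.9 kcal/mol, belongs to the middle third; for related steps textbooks know this direction, the more downhill the earlier the saddle point, as the Hammond postulate. A next step of this step's class has 9 points to allow for around the class's median: eight of ten or more of its steps keep within that; less far the more downhill that next step is.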